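`C=CC[N:4]=[N+:7]=[N-:5].C=CC(=O)[CH:2]=[CH2:9]`

Begin with the azide and what sits on it. N4, the inner nitrogen of the chain of three, carries an allyl group. N7 is the central nitrogen, with the formal positive charge. N5 is the terminal nitrogen, with the formal negative charge and no substituent. In the partner, C9 is a methylene end of a carbon-carbon double bond. C2, the other end of that double bond, carries the carbonyl group, and the other side of the carbonyl group holds a second vinyl group. The reaction as drawn is `C=CC[N:4]=[N+:7]=[N-:5].C=CC(=O)[CH:2]=[CH2:9]>>C=CC[N:4]1[N:7]=[N:5][C@@H:2](C(=O)C=C)[CH2:9]1`.

The step drawn here, read from left to right, is a 1,3-dipolar cycloaddition of an azide to an alkene.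

Reading the two sides against each other, N4-C9 forms and N5-C2 forms. These new bonds close a ring of five atoms: N4, N7, N5, C2 and C9. In the drawing, N4-N7 drops to a single bond and C9-C2 drops to a single bond, while N7 and N5 are joined by a double bond in the ring. The allyl group stays on N4, and the vinyl group stays on the carbonyl group, now attached through C2 to the ring.

Now the calculation comes in. The setting, unless another is named: electronic energy, B3LYP-D3(BJ)/def2-SVP, the gas phase, with a barrier measured from the complex of the two partners. Bond orders are Wiberg bond orders in the IAO basis.

How far apart are N4 and C9, and N5 and C2, at the opening of the stretch in which the bonds change? 1% into the stretch of the path in which the bonds change, the electronic energy at B3LYP-D3(BJ)/def2-SVP in the gas phase stands at 4.5 kcal/mol above the complex of the two partners; N4-C9 is 2.48 Å long (bond order 0.08), N5-C2 is 2.79 Å long (0.04).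

Where does the transition state lie? The transition state comes at 44% of the stretch of the path in which the bonds change.

And how far have N4-C9 and N5-C2, taken as a pair, come there in bond order? The two forming bonds have made 34% of their change in bond order at the transition state, on average: by that measure (under 40% early, over 60% late) it is early; where it lies on the way, in per cent of the stretch, is another measure. In this structure the reacting atoms form a ring of five atoms, and the arrangement is s-cis: the oxygen of the carbonyl group on C2 lies on the same side of its bond to C2 as the double bond C9-C2.

How high does this transition state stand? The climb comes out as a 12.5 kcal/mol barrier at B3LYP-D3(BJ)/def2-SVP in the gas phase, in electronic energy, above the complex of the two partners. Beside it stands a 16.9 kcal/mol barrier at ωB97M-V/def2-TZVP//B3LYP-D3(BJ)/def2-SVP in the gas phase, in electronic energy, above the complex of the two partners. The path runs in one stage.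

What do N4-C9 and N5-C2 look like beyond the transition state? 49% into the stretch of the path in which the bonds change, the electronic energy at B3LYP-D3(BJ)/def2-SVP in the gas phase stands at 12.1 kcal/mol above the complex of the two partners; N4-C9 is 1.94 Å long (bond order 0.49), N5-C2 is 2.27 Å long (0.33). The path goes on beyond the point at 49% of that stretch: the energy there is still 34.4 kcal/mol above the minimum at the product end of the path. The step as a whole comes out at a -22.3 kcal/mol reaction energy at B3LYP-D3(BJ)/def2-SVP in the gas phase, in electronic energy, between the minima at the two ends of the path.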